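Take the reaction as drawn, `Fc1ccc(-[c:7]2[n:3][n:2][n:8](-c3ccccc3)[n:5]2)cc1>>Fc1ccc([C:7]#[N+:5][N-:8]c2ccccc2)cc1.[N:3]#[N:2]`, and start with what stands on the ring. C7 carries a phenyl ring with a fluorine para to the point of attachment, and N8 carries a plain phenyl ring. What do N2, N3 and N5 carry? They have no substituent at all. The ring has five atoms: C7 is its only carbon, and N3, N2, N8 and N5 are its four nitrogens. Walk round it and you meet C7, N3, N2, N8, N5, and then C7 again. The two carbon-bearing positions of interest, C7 and N8, are therefore linked on one side through N5 and on the other through N3 and N2.

The step drawn here, read from left to right, is a loss of dinitrogen from a 2,5-disubstituted tetrazole to a nitrile imine.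

Which bonds change? Two bonds break: C7-N3 and N8-N2. With both of them gone, the ring is open and the pair N2 and N3 has no link left to the rest of the molecule. That pair leaves as `[N:3]#[N:2]`, and N2-N3 is drawn there as a triple bond. What remains is the open chain `Fc1ccc([C:7]#[N+:5][N-:8]c2ccccc2)cc1`. What is new in it? C7-N5 is drawn as a triple bond, N5 bears a formal positive charge, and N8 bears a formal negative charge along with its phenyl ring. C7 now has N5 and the fluorinated ring as its only neighbours.

Counted from the reactant at its lowest located minimum: electronic energies, gas phase, geometries from B3LYP-D3(BJ)/def2-SVP throughout. This step's barrier is 39.2 kcal/mol at B3LYP-D3(BJ)/def2-SVP and 35.6 kcal/mol at B3LYP-D3(BJ)/def2-TZVP: it moves by -3.6 kcal/mol. The class's own record, 125 steps computed alike: a median move of -3.5 kcal/mol, eight of ten from -3.8 kcal/mol to -3.2 kcal/mol: this step lies inside that span. For a next step of this class computed alike: add the class's median to the barrier at B3LYP-D3(BJ)/def2-SVP and allow for 0.3 kcal/mol: so near the sum came to the barrier at B3LYP-D3(BJ)/def2-TZVP in eight of ten or more of these steps. For this step too the sum came within the allowance: 35.7 kcal/mol, 0.1 kcal/mol from its barrier at B3LYP-D3(BJ)/def2-TZVP.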